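`C[N:2](C)[CH:8](C)[N:3]=[C:1]=N`

Two bonds are at stake, N2-C1 and C8-N2, in the reaction `C[N:2](C)[CH:8](C)[N:3]=[C:1]=N>>[H]/N=[C:1](/[N:3]=[CH:8]/C)[N:2](C)C`. A class here gathers steps in which the same bonds change; in this step a carbon-nitrogen bond forms, a carbon-nitrogen bond breaks, a carbon-nitrogen single bond becomes a double bond and a carbon-nitrogen double bond becomes a single bond; its fellow members are steps that start from one molecule, from a public data set, recomputed here. Membership goes by the changing bonds and by which of them share an atom, not by what else the molecule bears; the largest member has 10 non-hydrogen atoms.

What is the reactant? C1 is the central carbon of a carbodiimide, double-bonded on one side to N3 and on the other to a terminal nitrogen that bears one hydrogen. N3 is joined by a single bond to C8, which carries a hydrogen, a methyl group and N2. N2 is the nitrogen of a dimethylamino group, with two methyl groups and C8 as its three neighbours.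

What changes between these atoms? N2-C1 forms and C8-N2 breaks: the dimethylamino group changes its carbon, from C8 to C1. N3-C1 drops to a single bond, and C8-N3 rises to a double bond.

What is new in the product? It is an isomer of the reactant. C1 now bears the dimethylamino group beside N3 and the terminal imine nitrogen, and C8, with its hydrogen and methyl group, is an imine carbon.

Which atoms meet at the saddle point? There N2, C1, N3 and C8 form a ring of four atoms.

Measured from the minimum at the reactant end of the path, the two barriers share one level, B3LYP-D3(BJ)/def2-SVP in the gas phase, which also gave geometries and harmonic frequencies; in this class one molecule passes through the saddle point. A barrier with zero-point energy is the electronic barrier plus the change in the energy that vibrations retain at absolute zero. A correction of -0.8 kcal/mol leads from this step's barrier of 40.9 kcal/mol in electronic energy to 40.1 kcal/mol with zero-point energy. 99 steps of the class are counted: their median correction is -1.6 kcal/mol, and four of five run from -2.5 kcal/mol to -0.8 kcal/mol; this step's correction lies at the upper end of that range. The rule to carry over: electronic barrier less 1.6 kcal/mol gives the barrier with zero-point energy, within 0.9 kcal/mol for at least four in five counted steps. What the median correction gives here, 39.3 kcal/mol, misses the computed 40.1 kcal/mol by 0.8 kcal/mol: inside the margin.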